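`CC(C)(C)OC(=O)[C@@:2]1(C)[CH2:7][C:3](=O)[O:1]1`

At C2 of the reactant sit two substituents, a methyl group and a tert-butyl ester group bound through its carbonyl carbon, and next to C2 lies the methylene carbon C7, which bears two hydrogens and no other substituent. The reaction as drawn is `CC(C)(C)OC(=O)[C@@:2]1(C)[CH2:7][C:3](=O)[O:1]1>>CC(C)(C)OC(=O)[C:2](C)=[CH2:7].O=[C:3]=[O:1]`. As drawn, from left to right, this step is a loss of carbon dioxide from a beta-lactone ([2+2] cycloreversion to an alkene). The reactant holds a four-membered ring of C2, C7, C3 and O1, joined in that order, with O1 bonded back to C2. C3 is the carbonyl carbon of the ring: it carries an exocyclic oxygen by a double bond, and its two ring bonds run to C7 and to O1. O1 is the ring oxygen, single-bonded to C3 and to C2. C2 is a quaternary carbon bonded to four different groups and is drawn with a defined configuration. The tert-butyl group stands on the ester oxygen, outside the ring. Two bonds of the ring break: C7-C3 and C2-O1. Of the two ring bonds that remain, C7-C2 rises to a double bond, and O1-C3 rises to a double bond as well. The ring is gone and two products stand apart. One is carbon dioxide, `O=[C:3]=[O:1]`, in which C3 now bears two double-bonded oxygens, O1 and the former carbonyl oxygen. The other is `[CH2:7]=[C:2](C)C(=O)OC(C)(C)C`, the tert-butyl ester of methacrylic acid, in which C2 now bears the methyl group, the ester group and a double bond to the terminal methylene carbon C7, and is no longer a stereocentre. Barriers from the reactant at its lowest located minimum, in electronic energy, in the gas phase, on geometries optimised at B3LYP-D3(BJ)/def2-SVP. This step's barrier reads 35.6 kcal/mol at B3LYP/def2-SVP and 34.4 kcal/mol at B3LYP-D3(BJ)/def2-SVP, a move by -1.2 kcal/mol. Its class, 166 steps computed alike, has a median of -0.8 kcal/mol for that change, with eight of ten from -1.3 kcal/mol to -0.5 kcal/mol: this step lies inside that span. The barrier at B3LYP/def2-SVP with the class's median added came within 0.5 kcal/mol of the barrier at B3LYP-D3(BJ)/def2-SVP in eight of ten or more of these steps: allow for as much on a next step of the class. Tried on this step: 34.8 kcal/mol expected, 34.4 kcal/mol found at B3LYP-D3(BJ)/def2-SVP: off by 0.4 kcal/mol, inside the allowance.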